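`C[Si](C)(C)C[C:2]1=[N:9][C@H:4](C)[CH2:5]1>>C[Si](C)(C)C[C:2](=[CH2:5])/[N:9]=[CH:4]/C`

`C[C@@H:4]1[CH2:5][C:2](CC#N)=[N:9]1>>C/[CH:4]=[N:9]/[C:2](CC#N)=[CH2:5]`

The two reactions shown share their class: either one, taken from left to right as drawn, is a four-electron ring opening of a 1-azetine.

The single change between the two structures is the group on C2: (trimethylsilyl)methyl in the (trimethylsilyl)methyl member, cyanomethyl in the cyanomethyl member. In both groups a methylene carbon joins C2 to the part that differs, a trimethylsilyl group or a cyano group. The left-hand side of each reaction is a four-membered ring of C2, N9, C4 and C5, with a double bond between C2 and N9 and a methyl group on C4. The right-hand side is an open chain in which C5, C2, N9 and C4 stand in a row and carry two double bonds. C5-C4 breaks, so the ring is gone. C5-C2 rises to a double bond, N9-C4 rises to a double bond, and C2-N9 drops to a single bond. The changed group is bonded directly to C2 on both sides, so it sits on an atom whose bonds change. N9 and C5 are the neighbours of that atom, and C4 is further off.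

Only the medium changes; the reaction energies stay electronic and at B3LYP-D3(BJ)/def2-SVP; which member has the lower, that is the more negative, reaction energy is said only for differences above 1.0 kcal/mol; reactants and products keep their gas-phase structures, and the solvent model is applied to these in a single-point calculation; right-hand side less left-hand side, taken between the reactant and the product, each at its lowest located minimum: that is either member's reaction energy.

In the gas phase, -5.4 kcal/mol is computed as the reaction energy of the (trimethylsilyl)methyl member, -7.5 kcal/mol as that of the cyanomethyl member, so that the cyanomethyl member lies 2.1 kcal/mol lower.

The reaction energies in a conductor-like polarizable continuum model of acetonitrile are -3.8 kcal/mol (the (trimethylsilyl)methyl member) and -6.6 kcal/mol (the cyanomethyl member): the cyanomethyl member is lower in reaction energy by 2.8 kcal/mol.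

The cyanomethyl member's reaction energy less the (trimethylsilyl)methyl member's equals the energy of an exchange on paper, in which the cyanomethyl member's reaction runs forwards and the (trimethylsilyl)methyl member's backwards.

As the medium changes, the (trimethylsilyl)methyl member's reaction energy shifts by +1.6 kcal/mol, the cyanomethyl member's by +0.9 kcal/mol; the difference between the two changes by 0.7 kcal/mol, from -2.1 kcal/mol to -2.8 kcal/mol.

The count for this class covers 313 pairs built from 264 reactions: this change of medium shifts a reaction energy by 0.9 kcal/mol and the difference within a pair by 0.4 kcal/mol, median sizes; in eight pairs out of ten the difference changes by at most 0.8 kcal/mol; of 232 pairs with a lower member in the gas phase, that member is still the lower in the conductor-like model of acetonitrile in 218, the other one in none, and the call is too close in 14; that count includes this pair.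

For one more pair from the class, carry the difference in the gas phase over unchanged; eight times out of ten the difference in the conductor-like model of acetonitrile lies within 0.8 kcal/mol of that; in 218 of the 232 ranked pairs the lower member stays the same; for a single reaction energy the median shift is 0.9 kcal/mol, two times the difference's 0.4 kcal/mol or more; the accuracy of the continuum model is not what these counts test.

The rule, applied to this pair, misses by 0.7 kcal/mol, within the 0.8 kcal/mol allowed; and the cyanomethyl member keeps the lower reaction energy from the gas phase to the conductor-like model of acetonitrile.

How often such an estimate holds was counted on some computed cases of the class; for further cases it may hold less often.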